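The bonds to be made and broken are read from the drawn reaction: `FC(F)(F)c1ccc([S@@:2]([CH2:7][CH3:1])=[O:9])cc1>>[CH2:1]=[CH2:7].FC(F)(F)c1ccc([S:2][OH:9])cc1`. As drawn, from left to right, this step is a sulfoxide syn elimination. The single molecule on the left is the sulfoxide `[CH3:1][CH2:7][S@@:2](=[O:9])c1ccc(C(F)(F)F)cc1`, with an ethyl group on the sulfur S2 and a benzene ring that carries a trifluoromethyl group opposite the sulfur. In the ethyl group, C7 is the methylene carbon attached to S2, and C1 is the terminal methyl carbon, with H1 as one of its three hydrogens. O9 is the oxygen on S2, drawn with a double bond to the sulfur, and S2 is drawn as a stereocentre of defined configuration. One new bond stands on the product side, H1-O9, and two bonds are gone, H1-C1 and C7-S2. C1-C7 rises to a double bond, and these two carbons make up ethene, `[CH2:1]=[CH2:7]`, with a methylene group at each end. The second product is the sulfenic acid `[OH:9][S:2]c1ccc(C(F)(F)F)cc1`, in which the sulfur is joined to the oxygen by a single bond and O9 bears the former H1. The sulfur of this molecule is drawn with two bonds and with no stereocentre. Every species on both sides is drawn without a formal charge. In this class one molecule becomes two; both reaction energies are differences between the separate, relaxed molecules of the two sides, product side less reactant side; the geometries, the harmonic frequencies and the energies all come from one level, B3LYP-D3(BJ)/def2-SVP in the gas phase; 298.15 K, every species an ideal gas at 1 atm. A correction of -13.6 kcal/mol leads from this step's reaction energy of 13.6 kcal/mol in electronic energy to 0.0 kcal/mol in free energy. -11.3 kcal/mol is the entropy term by itself: splitting one molecule into two trades vibration for translation and rotation; beside the entropy term stands -2.3 kcal/mol of zero-point energy and thermal enthalpy. Class aside, over 8,144 computed steps in which one molecule becomes two, none larger than 24 non-hydrogen atoms, the correction has a median of -15.1 kcal/mol, and four in five lie between -17.1 kcal/mol and -13.3 kcal/mol; for a step whose class is not counted, that gives: electronic reaction energy less 15.1 kcal/mol, margin 2.0 kcal/mol. The margin is too narrow for some kinds of splitting, though, which take off about 18 kcal/mol. Set apart as this class, 93 counted steps show a median correction of -15.5 kcal/mol, with -17.1 kcal/mol to -14.4 kcal/mol for four in five; this step's own correction lies over that range. For a further step of the class: take 15.5 kcal/mol off its electronic reaction energy to obtain the one in free energy; margin 1.6 kcal/mol (how far that range reaches from its median); both margins are on the correction between the two kinds of energy, neither on the level's own error. This step by the coarser rule: -1.5 kcal/mol, against 0.0 kcal/mol from the calculation, a gap of 1.5 kcal/mol, inside that rule's margin of 2.0 kcal/mol. Worked with the class's median, 13.6 kcal/mol less 15.5 kcal/mol comes to -1.9 kcal/mol, 1.9 kcal/mol from the computed 0.0 kcal/mol, outside the class's margin of 1.6 kcal/mol; on this step the rule by the count of molecules is the closer of the two.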